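`C/[N+:4]([O-:1])=[CH:2]/C1CC1.N#C[C:7](C#N)=[CH2:5]`

The bonds that change here lie in a ring of five atoms: O1, N4 and C2 from one partner, C5 and C7 from the other. The three-atom piece belongs to `C/[N+:4]([O-:1])=[CH:2]/C1CC1`, where N4 carries a methyl group and a formal positive charge, O1 carries the formal negative charge, and C2 holds a cyclopropyl group. The two-atom piece belongs to `N#C[C:7](C#N)=[CH2:5]`, an alkene with a plain methylene end, C5, and two cyano groups on the other carbon, C7.

The product is `C[N:4]1[O:1][C:7](C#N)(C#N)[CH2:5][C@H:2]1C1CC1`, a saturated five-membered ring that contains nitrogen and oxygen side by side. Reading the drawings against each other gives the list of changes. C2-C5 forms, a new carbon-carbon bond. O1-C7 forms, a new carbon-oxygen bond, and it puts the oxygen on the carbon that holds both cyano groups. C2-N4 drops to a single bond, and C5-C7 drops to a single bond. The formal charges on N4 and O1 are gone in the product.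

That leaves the questions a chemist wants settled. Do the two new bonds close in one go, or does one of them run in front of the other? Where on the way does the top of the hill lie? And how high is that hill?

Two conventions are needed to follow the path. For the bonds, charges are IAO charges and bond orders are Wiberg bond orders in the IAO basis. For the energies, the level is B3LYP-D3(BJ)/def2-SVP in the gas phase and the energies are given in electronic energy, unless something else is named; a barrier is counted from the complex of the two partners.

The thing to watch is the pair of gaps at the two ends of the three-atom unit, the carbon end at C2 and the oxygen end at O1. Near the middle of the journey the two ends can be set side by side: 51% into the stretch of the path in which the bonds change, the electronic energy at B3LYP-D3(BJ)/def2-SVP in the gas phase stands at 6.5 kcal/mol above the complex of the two partners; C2-C5 is 1.74 Å long (bond order 0.75), O1-C7 is 2.32 Å long (0.29).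

What remains to look at is the oxygen end, and whether the ring is a real ring close to the product side. There, 97% into that stretch the energy stands at -6.1 kcal/mol; C2-C5 is 1.57 Å long (bond order 0.94), O1-C7 is 1.60 Å long (0.80).

On the question of sequence, along the path C2-C5 changes before O1-C7. As for the position of the top, the transition state lies at 37% of the stretch of the path in which the bonds change.

Now the height. The path just followed has a barrier in electronic energy above the complex of the two partners at B3LYP-D3(BJ)/def2-SVP in the gas phase that comes to 9.4 kcal/mol. On the same geometries, the second method yields a barrier in electronic energy above the complex of the two partners at ωB97M-V/def2-TZVP//B3LYP-D3(BJ)/def2-SVP in the gas phase that comes to 13.1 kcal/mol.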